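Let us begin with what the forecaster has on the board: the structures, the bonds that change, the level, the medium and the question, and no number from the calculation. We can put the same drawing up for ourselves: `Fc1c(F)c(F)c([C@H:2]([C:6]#[CH:9])[O:8][CH:1]=[CH2:4])c(F)c1F>>Fc1c(F)c(F)c([CH:2]=[C:6]=[CH:9][CH2:4][CH:1]=[O:8])c(F)c1F`. Read the left side atom by atom. C2 carries three groups we care about: the pentafluorophenyl ring, the alkyne through C6, and O8. The alkyne ends at C9, which bears a hydrogen. O8 carries the vinyl group, with C1 attached to oxygen and C4 at the open end. Count along the chain from C4 through C1, O8, C2 and C6 to C9 and we pass six atoms.

On the right side, C4-C9 forms and O8-C2 breaks. C1-O8 rises to a double bond, which gives the aldehyde, and C4-C1 drops to a single bond. C2-C6 rises to a double bond, and C6-C9, a triple bond on the left, is a double bond on the right. C2, C6 and C9 now make up the allene chain, with the ring still on C2.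

The step drawn here, read from left to right, is a propargyl Claisen-type [3,3]-sigmatropic rearrangement to an allene.

In the computed transition state, the group on the carbon losing its bond to oxygen is pseudo-axial: seen along the breaking bond, it lies nearer than that carbon's hydrogen to the carbon beyond the oxygen; the pseudo-equatorial arrangement was not computed, so this barrier is that of the pseudo-axial arrangement alone and is not shown to be the reaction's lowest.

Now the forecaster's reasoning. The forecaster reasoned that the aryl group on C2 would stabilize any partial charge or radical character as the carbon-oxygen bond stretched. It expected the breaking bond to be stretched past a normal single bond yet to stay shorter than the forming bond. The forecaster thought that bending the linear alkyne toward the allene would be the main cost at the saddle point. The forecaster argued that the aryl group should pull the barrier somewhat under that of a parent without the ring. The forecaster judged the geometry to be roughly midway between reactant and product, and it concluded that the position would be central. It guessed one value for the barrier and one for each of the two lengths.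

We turn to the calculation, and we take the opening bond to begin with. The optimised structures have O8-C2 measuring 1.42 Å at the reactant end of the path and O8-C2 measuring 1.87 Å at the transition state. The forecast of 2.00 Å for O8-C2 is 0.13 Å longer than the calculated value and counts as a hit.

Now the new bond, traced from the other end of the path. Here the optimised structures have C4-C9 measuring 1.51 Å at the product end of the path and C4-C9 measuring 2.42 Å at the transition state. The forecast of 2.30 Å for C4-C9 is 0.12 Å shorter than the calculated value and counts as a hit.

Next we need energies. The level is PBE0-D3(BJ)/def2-SVP//B3LYP-D3(BJ)/def2-SVP in the gas phase, the energies are given in electronic energy and a barrier is counted from the reactant at its lowest located minimum, unless something else is named. Across the whole step, we have a -31.3 kcal/mol reaction energy in electronic energy between the reactant and the product, each at its lowest located minimum at PBE0-D3(BJ)/def2-SVP//B3LYP-D3(BJ)/def2-SVP in the gas phase.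

What does a surrounding medium do to the climb? Going from the gas phase to a conductor-like polarizable continuum model of toluene at B3LYP-D3(BJ)/def2-SVP, in electronic energy, moves the barrier, counted from the reactant at its lowest located minimum, by 0.0 kcal/mol: the two values count as about the same. For the polar case on the board, going from the gas phase to the SMD (solvation model based on density) continuum model of acetonitrile at B3LYP-D3(BJ)/def2-SVP, in electronic energy, moves the barrier, counted from the reactant at its lowest located minimum, by 0.7 kcal/mol: the two values count as about the same.

How high is the climb across the methods we have? With the saddle point and the minima on both sides kept as optimised at B3LYP-D3(BJ)/def2-SVP, the barrier in electronic energy above the reactant at its lowest located minimum in the gas phase comes to 24.8 kcal/mol at B3LYP-D3(BJ)/def2-SVP, 22.7 kcal/mol at B3LYP-D3(BJ)/6-31G(d), 25.7 kcal/mol at PBE0-D3(BJ)/def2-TZVP, 30.8 kcal/mol at ωB97M-V/def2-TZVP and 27.6 kcal/mol at PBE0-D3(BJ)/def2-SVP. The blind forecast of 27.0 kcal/mol for the barrier in electronic energy above the reactant at its lowest located minimum at PBE0-D3(BJ)/def2-SVP//B3LYP-D3(BJ)/def2-SVP in the gas phase lies 0.6 kcal/mol under the calculated value and counts as a hit.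

That leaves the look of the saddle point, so we need a measure of how far each bond has travelled. Bond orders are Wiberg bond orders in the IAO basis and charges are IAO charges, at B3LYP-D3(BJ)/def2-SVP. For the two bonds on the drawing, the calculation has C4-C9 with a bond order of 0.23 at the transition state and O8-C2 with a bond order of 0.46. Around the rest of the chain we read C1-O8 with a bond order of 1.34 and C4-C1 with a bond order of 1.58. On the alkyne side stand C2-C6 with a bond order of 1.29 and C6-C9 with a bond order of 2.55.

Let us put those on a common scale. C4-C9 has covered 23% of the way to its product bond order, and O8-C2 has covered 50% of the way to its product bond order. O8-C2 is further along than C4-C9 at the transition state. On average the two forming and breaking bonds stand at 37% of their change in bond order at the transition state. The path runs in one stage. As to where the saddle point sits on that path, the blind forecast that the transition state would be central does not hold: the saddle point is early.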